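`C=[C:1]1C[N:3](C)[CH2:8][NH:2]1`

The question: which bonds change when this five-membered ring comes apart, and what barrier does the step carry at two levels of theory? In the reactant a methyl group stands on N3 and an exocyclic methylene group on C1, and the step as drawn is `C=[C:1]1C[N:3](C)[CH2:8][NH:2]1>>[NH:2]=[CH2:8].C=[C:1]1C[N:3]1C`. A carbon-nitrogen bond forms, two carbon-nitrogen bonds break and a carbon-nitrogen single bond becomes a double bond: this pattern the step shares with the other members of its class, steps that start from one molecule, all from a public data set, all recomputed alike. The sorting looks at the changing bonds and at which of them share an atom, at nothing beyond in the molecule; the members hold up to 10 non-hydrogen atoms. The ring links C1 through a methylene carbon to N3, then to C8 and N2, and back to C1, five atoms in all. C1 is an alkene carbon, and its neighbours in the ring are that methylene carbon and N2. N2 is a secondary amine nitrogen with one hydrogen. N3 is a tertiary amine nitrogen. C8 is a methylene carbon flanked by the two nitrogens. N2-C1 breaks, C8-N3 breaks, N3-C1 forms and C8-N2 rises to a double bond. At the saddle point C1, N2, C8 and N3 make up a ring of four atoms. Two molecules result. One is methanimine, `[CH2:8]=[NH:2]`, with its new double bond between C8 and N2. The other is `C=[C:1]1C[N:3]1C`, a new three-membered ring in which N3 bears C1, the methyl group and the methylene carbon, and C1 is bound to N3 in place of N2. Geometries from B3LYP-D3(BJ)/def2-SVP; on them electronic energies in the gas phase, barriers from the minimum at the reactant end of the path. This step's barrier reads 97.2 kcal/mol at B3LYP-D3(BJ)/def2-SVP and 97.4 kcal/mol at ωB97M-V/def2-TZVP, a move by +0.2 kcal/mol. The class's own record, 162 steps computed alike: a median move of +0.1 kcal/mol, eight of ten from -2.4 kcal/mol to +4.5 kcal/mol: this step lies inside that span. The class's median move is small, +0.1 kcal/mol, so it is the allowance that counts; for a next step computed alike expect the barrier at ωB97M-V/def2-TZVP within 4.4 kcal/mol of its barrier at B3LYP-D3(BJ)/def2-SVP plus the class's median: eight of ten or more of the counted steps lay inside. Left as it stands, this step's 97.2 kcal/mol at B3LYP-D3(BJ)/def2-SVP lies 0.2 kcal/mol from its barrier at ωB97M-V/def2-TZVP; once the median is added the distance is 0.1 kcal/mol (the sum: 97.3 kcal/mol): within the allowance. This step is one of the 162 steps counted.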